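The forecaster saw the structures, the bonds that change, the level and the medium; it saw no computed number. The reaction as drawn is `Clc1ccc[n:8]c1.[CH2:4]1[O:7][O:5]1>>Clc1ccc[n+:8]([O-:7])c1.[CH2:4]=[O:5]`. As drawn, from left to right, this step is an oxidation of a pyridine at nitrogen to its N-oxide by a dioxirane. Partner A is `Clc1ccc[n:8]c1`, which bears N8, and partner B is `[CH2:4]1[O:7][O:5]1`, which bears C4, O5 and O7.

Partner A is a six-membered ring with one ring nitrogen, N8, and a chlorine on a ring carbon. Partner B is a three-membered ring of C4, O5 and O7. As drawn, N8-O7 forms, O7-O5 and O7-C4 break, and O5 stays on C4 in formaldehyde, where O5-C4 rises to a double bond.

The forecaster pictured the lone pair of N8 attacking O7 along the axis of the peroxide bond. It reasoned that the electron pair of O7-O5 would settle on O5. The forecaster argued that turning a three-membered peroxide into a carbonyl should supply a large driving force. It concluded that the transition state should sit early. N8-O7 should still be long at the saddle point, and O7-O5 should be only moderately stretched. For the barrier, the forecaster reasoned that the chloro group should make N8 a weaker nucleophile. It reasoned that the dioxirane should be a very strong oxidant with no shielding at O7. The forecaster judged that the strength of the oxidant should outweigh the effect of the chloro group.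

The energies come next. What follows is enthalpy at ωB97M-V/def2-TZVP on geometries from B3LYP-D3(BJ)/def2-SVP in the gas phase, with each barrier counted from the complex of the two partners, wherever nothing else is named. For the overall balance of the step, the calculation has a -29.4 kcal/mol reaction energy in enthalpy between the minima at the two ends of the path at ωB97M-V/def2-TZVP//B3LYP-D3(BJ)/def2-SVP in the gas phase. The climb to the saddle point comes out as a 25.4 kcal/mol barrier in enthalpy above the complex of the two partners at ωB97M-V/def2-TZVP//B3LYP-D3(BJ)/def2-SVP in the gas phase. The blind forecast of 13.0 kcal/mol for the barrier in enthalpy above the complex of the two partners at ωB97M-V/def2-TZVP//B3LYP-D3(BJ)/def2-SVP in the gas phase was 12.4 kcal/mol too low.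

Geometry is the next question. The new bond is gauged by N8-O7 at 1.27 Å at the product end of the path against N8-O7 at 1.75 Å at the transition state. The forecast of 1.98 Å for N8-O7 was 0.23 Å too long. The opening of the peroxide bond is gauged in the same way, by O7-O5 at 1.49 Å at the reactant end of the path against O7-O5 at 1.96 Å at the transition state. The forecast of 1.86 Å for O7-O5 was 0.10 Å too short, which counts as a hit. The remaining ring bond stands at O7-C4 at 1.38 Å at the reactant end of the path against O7-C4 at 1.46 Å at the transition state.

How do the two frontier pairings of the separate partners compare? Partner A has the HOMO of partner A at -7.2 eV at B3LYP-D3(BJ)/def2-SVP, and partner B has the LUMO of partner B at -0.8 eV at B3LYP-D3(BJ)/def2-SVP. The gap from the HOMO of partner A to the LUMO of partner B at B3LYP-D3(BJ)/def2-SVP, 6.4 eV, and the gap from the HOMO of partner B to the LUMO of partner A at B3LYP-D3(BJ)/def2-SVP, 6.4 eV, are about the same.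

Electron flow and bond orders describe the saddle point further. Charges are IAO charges and bond orders are Wiberg bond orders in the IAO basis, at B3LYP-D3(BJ)/def2-SVP. On the ring nitrogen the calculation has -0.27 e on N8 at the reactant end of the path, then 0.01 e on N8 at the transition state. On the oxygen that stays with the carbon, the pair of values is -0.23 e on O5 at the reactant end of the path and -0.48 e on O5 at the transition state. Between the two molecules, partner A has given up 0.48 e of charge at the transition state.

The computed structure carries a bond order of 0.53 for N8-O7 at the transition state, a bond order of 0.43 for O7-O5 and a bond order of 0.82 for O7-C4. The carbonyl bond in the making shows a bond order of 1.21 for O5-C4. How far has each bond come? O7-O5 has made 57% of its change in bond order, and N8-O7 has made 41% of its change in bond order. O7-C4 has made 15% of its change in bond order. Along the path the bonds change in one stage. On average the three forming and breaking bonds stand at 38% of their change in bond order at the transition state. The blind forecast that the transition state would be early holds: this is an early transition state.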